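Student: If you only had the drawn structures of this fragmentation, how high a barrier could you name, and what look of the transition state?

Tutor: Begin with what the forecaster could see. It had the reactant `C[NH:8][C:3](=[O:5])[C@H:4](C)[CH:9]=O`, the two products `C[CH:4]=[C:3]=[O:5]` and `C[NH:8][CH:9]=O`, and the list of bonds that change. It had no energy, no length and no bond order from any calculation.

The drawings alone tell this. N8 is bonded to C3, C3 to C4, and C4 to C9. A new bond N8-C9 forms, so the reacting atoms N8, C3, C4 and C9 make a ring of four atoms. C4-C9 breaks, and N8-C3 breaks. The formyl group moves from carbon to nitrogen, and what remains of the chain leaves as the fragment containing C4, C3 and O5.

Now the reasoning. The forecaster reasoned that N8 could attack the aldehyde carbon C9 readily enough. It thought that the new amide at C9 would partly pay for the amide lost at C3. The forecaster argued that overlap in a ring of four atoms would be poor, and that giving up an amide bond and a carbon-carbon bond in a single step would be costly. From this it expected a demanding climb and settled on a value for it. For the geometry, the forecaster pictured C4-C9 stretched past a normal single bond. It expected N8-C3 to be extended as well, since that bond should give up its partial double-bond character. With the new bond partly made and both old bonds partly given up, the forecaster concluded that the transition state would be central.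

Then the calculation, starting with the geometry. The carbon-carbon bond begins with a C4-C9 distance of 1.51 Å at the reactant end of the path, and the saddle point has a C4-C9 distance of 2.10 Å at the transition state. On this length, the forecast of 2.05 Å for C4-C9 came out 0.05 Å too short, which counts as a hit. The amide bond begins with an N8-C3 distance of 1.35 Å at the reactant end of the path, and the calculation gives an N8-C3 distance of 1.56 Å at the transition state. On this length, the forecast of 1.75 Å for N8-C3 came out 0.19 Å too long. The new bond shows an N8-C9 distance of 1.62 Å.

How far have the bonds come? A convention is needed here: charges are IAO charges and bond orders are Wiberg bond orders in the IAO basis, at B3LYP-D3(BJ)/def2-SVP. By that count, N8-C9 has covered 56% of the way to its product bond order at the transition state, and C4-C9 has covered 59% of the way to its product bond order. For the amide bond, N8-C3 has covered 40% of the way to its product bond order. Over all of them, the three forming and breaking bonds have made 52% of their change in bond order on average. On the position of the saddle point, the blind forecast that the transition state would be central holds: the transition state is central.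

That leaves the energy, and again a convention comes in: unless something else is named, an energy here is an electronic energy at ωB97M-V/def2-TZVP on geometries from B3LYP-D3(BJ)/def2-SVP in the gas phase, and a barrier is counted from the minimum at the reactant end of the path. The calculation gives a 24.8 kcal/mol reaction energy in electronic energy between the minima at the two ends of the path at ωB97M-V/def2-TZVP//B3LYP-D3(BJ)/def2-SVP in the gas phase. For the climb it gives a barrier in electronic energy above the minimum at the reactant end of the path at ωB97M-V/def2-TZVP//B3LYP-D3(BJ)/def2-SVP in the gas phase that comes to 57.9 kcal/mol. On the barrier, the blind forecast of 46.0 kcal/mol for the barrier in electronic energy above the minimum at the reactant end of the path at ωB97M-V/def2-TZVP//B3LYP-D3(BJ)/def2-SVP in the gas phase came out 11.9 kcal/mol too low.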